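Let us start with what is drawn. Our reactant is `C[CH2:7]/[C:6](N)=[N:1]\[NH:3]O`. The central carbon C6 carries three things: an amino group, the ethyl group through its methylene carbon C7, and a double bond to N1. N1 is joined to N3, and N3 bears a hydroxyl group and the hydrogen H3.

On the product side we have ethane, `C[CH3:7]`, and the fragment `[NH2+]=[C-:6]/[N:1]=[N:3]/O`, drawn with a formal negative charge on C6 and a formal positive charge on the amino nitrogen. Reading one side against the other, C7-C6 breaks, N3-H3 breaks, and C7-H3 forms. Thus the ethyl group leaves C6 and picks up the hydrogen that N3 gives away, all in the same step. N3-N1, drawn single in the reactant, rises to a double bond in the fragment, as does the bond from C6 to the amino nitrogen, while C6-N1 drops from a double to a single bond.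

Now we need an energy, and a convention for it: barriers are counted from the minimum at the reactant end of the path; unless something else is named they are given in electronic energy, in the gas phase, at B3LYP-D3(BJ)/def2-SVP. That is also where the saddle point and the minima on both sides were optimised; the other levels are single points on those structures.

How high is the climb for this step, and how endothermic is it? At the geometry's own level we get a barrier of 71.5 kcal/mol in electronic energy above the minimum at the reactant end of the path at B3LYP-D3(BJ)/def2-SVP in the gas phase. Alongside it stands a reaction energy of 31.5 kcal/mol in electronic energy between the minima at the two ends of the path at B3LYP-D3(BJ)/def2-SVP in the gas phase.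

What does the number look like with the dispersion term taken away? The single points then yield a barrier of 71.2 kcal/mol in electronic energy above the minimum at the reactant end of the path at B3LYP/def2-SVP//B3LYP-D3(BJ)/def2-SVP in the gas phase. For the other end of the path we have a reaction energy of 29.6 kcal/mol in electronic energy between the minima at the two ends of the path at B3LYP/def2-SVP//B3LYP-D3(BJ)/def2-SVP in the gas phase. As for the term itself, at B3LYP-D3(BJ)/def2-SVP, in electronic energy, the D3(BJ) dispersion term moves the barrier, counted from the minimum at the reactant end of the path, by 0.3 kcal/mol, which counts as about the same.

And with the remaining level on our board? There the calculation finds a barrier of 81.1 kcal/mol in electronic energy above the minimum at the reactant end of the path at ωB97M-V/def2-TZVP//B3LYP-D3(BJ)/def2-SVP in the gas phase. The two minima are separated by a reaction energy of 37.6 kcal/mol in electronic energy between the minima at the two ends of the path at ωB97M-V/def2-TZVP//B3LYP-D3(BJ)/def2-SVP in the gas phase. For the shift of the barrier, set against B3LYP-D3(BJ)/def2-SVP, ωB97M-V/def2-TZVP//B3LYP-D3(BJ)/def2-SVP raises the barrier, counted from the minimum at the reactant end of the path, by 9.6 kcal/mol, both in electronic energy in the gas phase.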